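The methoxy member pairs the diene `[CH2:4]=[C:9](C)[C:1](=[CH2:3])OC` with the aldehyde `[O:2]=[CH:8]CC(F)F`, and the ethyl member pairs the diene `[CH2:4]=[C:9](C)[C:1](=[CH2:3])CC` with that same aldehyde. The varied group sits on C1, an internal carbon of the diene, and C9, the other internal carbon, carries a methyl group in both members. The aldehyde carbon C8 bears a difluoroethyl chain. For the methoxy member the reaction is drawn as `CO[C:1]([C:9](C)=[CH2:4])=[CH2:3].FC(F)C[CH:8]=[O:2]>>CO[C:1]1=[C:9](C)[CH2:4][O:2][C@H:8](CC(F)F)[CH2:3]1`, and the ethyl member differs from this drawing in the group on C1 alone. C3-C8 forms and C4-O2 forms, so a ring of six atoms closes in the product. In that ring C1-C9 rises to a double bond, while C3-C1, C9-C4 and C8-O2 each drop to a single bond. C1 belongs to neither new bond, and it stands directly next to C3, one end of C3-C8.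

The forecaster reasoned that the methoxy group would push electron density through C1 onto C3 and that C3 would attack C8. It argued that the methoxy diene would be the more nucleophilic of the two. The forecaster judged the ethyl group a weak donor. It expected the methoxy member to have the lower barrier by a clear gap.

What follows is electronic energy at ωB97M-V/def2-TZVP on geometries from B3LYP-D3(BJ)/def2-SVP in the gas phase, with each barrier counted from the separated molecules, wherever nothing else is named. The blind forecast that the methoxy member would have the lower barrier holds: the barrier in electronic energy above the separated molecules at ωB97M-V/def2-TZVP//B3LYP-D3(BJ)/def2-SVP in the gas phase for the ethyl member, 24.0 kcal/mol, is higher than that for the methoxy member, 20.6 kcal/mol. On the size of the gap, the blind forecast of 4.0 kcal/mol for the gap by which the methoxy member would lie below the other, both barriers taken in electronic energy above the separated molecules at ωB97M-V/def2-TZVP//B3LYP-D3(BJ)/def2-SVP in the gas phase, came out 0.6 kcal/mol too large, which counts as a hit. In the calculation, the barrier in electronic energy above the separated molecules at ωB97M-V/def2-TZVP//B3LYP-D3(BJ)/def2-SVP in the gas phase of the ethyl member lies 3.4 kcal/mol above that of the methoxy member.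

For the transition states, by bond order is meant the Wiberg bond order in the IAO basis, at B3LYP-D3(BJ)/def2-SVP. What can be compared there is descriptive: how far each bond has come, how evenly the two bonds change, and where the step ends. C3-C8 is the forming bond beside the varied group. The two members are about the same in the mean share of their change in bond order that the two forming bonds have made and the share of its change in bond order that C3-C8 has made, all at the transition state. The other forming bond is C4-O2, at the far end of the diene from C3. The share of its change in bond order that C4-O2 has made at the transition state of the methoxy member, 25%, is smaller than that at the transition state of the ethyl member, 31%. At the transition state of the methoxy member, C4-O2 is less advanced than C3-C8, and at the transition state of the ethyl member, C4-O2 is less advanced than C3-C8.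

How evenly do the two forming bonds change? The synchronicity at the transition state of the ethyl member, 0.75, is larger than that at the transition state of the methoxy member, 0.63. As for the place on the path, the transition state is central in both members.

The methoxy member ends in `COC1=C(C)CO[C@H](CC(F)F)C1` and the ethyl member in `CCC1=C(C)CO[C@@H](CC(F)F)C1`. Between these two ends and their starting molecules, the reaction energy in electronic energy between the separate, relaxed molecules of the two sides at ωB97M-V/def2-TZVP//B3LYP-D3(BJ)/def2-SVP in the gas phase for the methoxy member, -27.6 kcal/mol, is higher than that for the ethyl member, -31.5 kcal/mol. For the same two members, the barrier in electronic energy above the separated molecules at B3LYP-D3(BJ)/def2-SVP in the gas phase for the methoxy member, 14.9 kcal/mol, is lower than that for the ethyl member, 16.1 kcal/mol.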